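Trust the drawing and test everything else. At the reactant end of the path stands a ring of five atoms, and the step reads `CCOc1ccccc1-[n:9]1[n:5][n:1][c:8](C)[n:7]1>>CCOc1ccccc1[N-:9][N+:7]#[C:8]C.[N:5]#[N:1]`. The step drawn here, read from left to right, is a loss of dinitrogen from a 2,5-disubstituted tetrazole to a nitrile imine.

Read the left side atom by atom. Going round the ring, N9 is bonded to N5, N5 to N1, N1 to C8, C8 to N7 and N7 back to N9. That makes four nitrogens and one carbon. N9 carries the aryl ring, whose ethoxy group stands on the carbon next to the one bonded to N9. C8 carries the methyl group.

Now the right side. Two bonds break, C8-N1 and N9-N5. N5 and N1 leave as `[N:5]#[N:1]`, still bonded to each other. The remaining atoms stay whole as `C[C:8]#[N+:7][N-:9]c1ccccc1OCC`, an open chain of N9, N7 and C8 with a negative charge drawn on N9 and a positive charge on N7. Neither broken bond ends on N7, which stays bonded to N9 and C8. C8-N7 and N5-N1 are both drawn as triple bonds on this side.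

Numbers need terms: what follows is electronic energy at B3LYP-D3(BJ)/def2-SVP in the gas phase wherever nothing else is named, with each barrier counted from the minimum at the reactant end of the path. For the bonds, the bond orders are of Wiberg's kind, in the IAO basis and the charges are IAO charges.

How do C8-N1 and N9-N5 stand at the opening point of the stretch? At 3% of the stretch of the path in which the bonds change the electronic energy at B3LYP-D3(BJ)/def2-SVP in the gas phase is 10.3 kcal/mol above the minimum at the reactant end of the path, with C8-N1 at 1.37 Å (bond order 1.27), N9-N5 at 1.45 Å (1.14).

Do C8-N1 and N9-N5 change together, or one after the other? Along the path C8-N1 lags behind N9-N5.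

A claim like that deserves a figure. Where does each bond reach the midpoint of its change? N9-N5 reaches half of its change at 32% of the stretch of the path in which the bonds change, and C8-N1 reaches half of its change at 55% of that stretch. Along the path the bonds change in one stage.

Where does the transition state lie? The transition state lies at 61% of the stretch of the path in which the bonds change. Is that position early or late? Judged by how far the bond changes have come, the transition state is late.

How high is the saddle? The calculation finds a 37.0 kcal/mol barrier in electronic energy above the minimum at the reactant end of the path at B3LYP-D3(BJ)/def2-SVP in the gas phase. Next to it stands a 46.0 kcal/mol barrier in electronic energy above the minimum at the reactant end of the path at ωB97M-V/def2-TZVP//B3LYP-D3(BJ)/def2-SVP in the gas phase.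

What remains of C8-N1 and N9-N5 at the closing point of the stretch? At 98% of the stretch of the path in which the bonds change the electronic energy at B3LYP-D3(BJ)/def2-SVP in the gas phase is 25.1 kcal/mol above the minimum at the reactant end of the path, with C8-N1 at 2.38 Å (bond order 0.08), N9-N5 at 2.48 Å (0.08). At 98% of that stretch the path is not yet at its end: the energy there lies 8.0 kcal/mol above the minimum at the product end of the path. The whole step carries a 17.1 kcal/mol reaction energy in electronic energy between the minima at the two ends of the path at B3LYP-D3(BJ)/def2-SVP in the gas phase.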